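`CC[N:7]=[N+:6]=[N-:8].CC(=O)OCC[C:4]#[CH:9]>>CC[n:7]1[n:6][n:8][cH:9][c:4]1CCOC(C)=O`

`CC[N:7]=[N+:6]=[N-:8].CCOC(=O)C[C:4]#[CH:9]>>CCOC(=O)C[c:4]1[n:7](CC)[n:6][n:8][cH:9]1`

The pair shown is made of two reactions of a single class: each time, from left to right as drawn, a 1,3-dipolar cycloaddition of an azide to an alkyne.

The single change between the two drawings is one group: the acetoxymethyl member has an acetoxymethyl group where the ethoxycarbonyl member has an ethoxycarbonyl group. On the left-hand side of each reaction stand two molecules: ethyl azide, with its chain of N7, N6 and N8, and a terminal alkyne with a triple bond between C4 and C9, where C9 carries a hydrogen and C4 a methylene that bears the changed group. On the right-hand side stands one molecule, a triazole, whose five-membered ring runs N7, N6, N8, C9, C4. The right-hand side has two bonds that the left-hand side lacks: the new bonds are N7-C4 and N8-C9. No link between two atoms is gone as drawn: the triple bond between C4 and C9 has become a ring bond, and N6 and N8 remain neighbours in the ring. The changed group is on none of these atoms and next to none of them. On both sides a methylene stands between it and C4: on the left that methylene is attached to the alkyne carbon, on the right to the ring carbon beside N7, which bears the ethyl group.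

Which member has the lower, that is the more negative, reaction energy is said only for differences above 1.0 kcal/mol; the same structures, those optimised at B3LYP-D3(BJ)/def2-SVP, are used at both levels; a reaction energy is, for both members, the difference between the separate, relaxed molecules of the two sides, left-hand side subtracted from right-hand side; what is compared throughout is the electronic reaction energy in the gas phase.

The acetoxymethyl member has a reaction energy of -77.3 kcal/mol at B3LYP-D3(BJ)/def2-SVP, the ethoxycarbonyl member one of -78.1 kcal/mol; the two differ by 0.8 kcal/mol: too close to call.

Taken at B3LYP-D3(BJ)/def2-TZVP, the reaction energy is -68.5 kcal/mol in the acetoxymethyl member's case and -69.7 kcal/mol in the ethoxycarbonyl member's; the difference comes to 1.2 kcal/mol, and the lower value belongs to the ethoxycarbonyl member.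

On paper, the ethoxycarbonyl member's reaction forwards and the acetoxymethyl member's backwards add up to an exchange, whose energy is the ethoxycarbonyl member's reaction energy less the acetoxymethyl member's.

The acetoxymethyl member's reaction energy shifts by +8.8 kcal/mol between B3LYP-D3(BJ)/def2-SVP and B3LYP-D3(BJ)/def2-TZVP; the ethoxycarbonyl member's shifts by +8.4 kcal/mol; the difference reads -0.8 kcal/mol at B3LYP-D3(BJ)/def2-SVP and -1.2 kcal/mol at B3LYP-D3(BJ)/def2-TZVP and so changes by 0.4 kcal/mol.

In this class, where 420 pairs of 327 reactions are counted, this change of level shifts a reaction energy by 8.3 kcal/mol and the difference within a pair by 0.5 kcal/mol, median sizes; in eight pairs out of ten the difference changes by at most 0.9 kcal/mol; of 264 pairs with a lower member at B3LYP-D3(BJ)/def2-SVP, that member is still the lower at B3LYP-D3(BJ)/def2-TZVP in 236, the other one in none, and the call is too close in 28; the pairs counted for the class include this pair.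

For one more pair from the class, the difference at B3LYP-D3(BJ)/def2-SVP serves as the estimate at B3LYP-D3(BJ)/def2-TZVP, to within 0.9 kcal/mol eight times out of ten; of the 264 ranked pairs the ranking survives in 236; for a single reaction energy the median shift is 8.3 kcal/mol: at least twice a difference's 0.5 kcal/mol; whether either level is right in itself, these counts do not say.

Held against that rule, this pair's difference changes by 0.4 kcal/mol, within the rule's 0.9 kcal/mol; at B3LYP-D3(BJ)/def2-SVP no lower member can be named, while at B3LYP-D3(BJ)/def2-TZVP the ethoxycarbonyl member lies lower.

How often such an estimate holds was counted on some computed cases of the class; for further cases it may hold less often.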